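The cyanomethyl member: `CS[C:5](=[S:9])[O:2][CH2:1][CH2:3]CC#N>>CS[C:5]([SH:9])=[O:2].N#CC[CH:3]=[CH2:1]`

The acetyl(methyl)amino member: `CS[C:5](=[S:9])[O:2][CH2:1][CH2:3]N(C)C(C)=O>>CS[C:5]([SH:9])=[O:2].CC(=O)N(C)[CH:3]=[CH2:1]`

The two reactions drawn here belong to one class: read from left to right, each is a Chugaev elimination.

Both reactions share one reacting core. Each reactant is a methyl xanthate ester in which the thiocarbonyl carbon C5 carries a methylthio group, a double bond to S9 and a single bond to O2. O2 is bound to the methylene carbon C1, and C1 is bound to C3, which carries the hydrogen H3. In each reaction, H3-S9 forms, and H3-C3 and C1-O2 break. C3-C1 rises to a double bond, O2-C5 rises to a double bond, and C5-S9 drops to a single bond. At the transition state, S9, C5, O2, C1, C3 and H3 form a ring of six atoms. The one group that is changed stands directly on C3, a reacting atom. In the cyanomethyl member, C3 carries a methylene carbon bearing a cyano group. In the acetyl(methyl)amino member, C3 is bound to an amide nitrogen that also bears a methyl group and an acetyl group. Both members give a methyl dithiocarbonate, with the former H3 on S9 and O2 as its carbonyl oxygen. The alkene product is allyl cyanide from the cyanomethyl member and an enamide, with the amide nitrogen on C3, from the acetyl(methyl)amino member.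

The numbers compared are barriers at B3LYP-D3(BJ)/def2-SVP in the gas phase; which barrier is the lower is said only for gaps over 1.0 kcal/mol; the zero of both barriers is the reactant at its lowest located minimum; each structure is optimised at B3LYP-D3(BJ)/def2-SVP, and the harmonic frequencies are computed on it at the same level; for the free energies every molecule counts as an ideal gas at 1 atm and 298.15 K.

The cyanomethyl member comes to a barrier of 41.0 kcal/mol in electronic energy, the acetyl(methyl)amino member to one of 42.1 kcal/mol: the cyanomethyl member has the lower barrier, by 1.1 kcal/mol.

In free energy one finds a barrier of 35.1 kcal/mol for the cyanomethyl member and of 35.6 kcal/mol for the acetyl(methyl)amino member: 0.5 kcal/mol apart, and so too close to call.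

The barriers move by -5.9 kcal/mol for the cyanomethyl member and by -6.5 kcal/mol for the acetyl(methyl)amino member between electronic energy and free energy; the gap, the acetyl(methyl)amino member's barrier less the cyanomethyl member's, goes from +1.1 kcal/mol to +0.5 kcal/mol: a move of 0.6 kcal/mol.

Among 75 counted pairs that 92 reactions of the class form, the sizes of the moves have these medians: 5.2 kcal/mol for a barrier, 0.6 kcal/mol for a gap; for eight of ten gaps the move is 1.2 kcal/mol or less; the order that is called in electronic energy, in 56 pairs, stands in free energy in 46, is turned round in none and is too close to call in 10; the count takes in this pair too.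

As for a further pair of this class, the gap in free energy is estimated as the gap in electronic energy, plus or minus 1.2 kcal/mol in eight cases of ten; the barriers themselves move at least twice as far: 5.2 kcal/mol in the median against 0.6 kcal/mol; the 1.2 kcal/mol comes from the spread of the gaps' moves and says nothing of the error of the harmonic treatment.

With 0.6 kcal/mol, the move of this pair's gap lies within the allowance of 1.2 kcal/mol; the cyanomethyl member has the lower barrier in electronic energy; in free energy the two are too close to call.

How often such an estimate holds was counted on some computed cases of the class; for further cases it may hold less often.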